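How high is the barrier when the saturated ring of this quinoline leaves its resting shape? `n1c2c([c:9]([cH:3]c1C(F)(F)F)[N:5]1[CH2:8][C@H:2]([CH3:1])[CH2:7][CH2:4][CH2:6]1)cccc2` The structures and energies were obtained with the neural network potential OrbMol v2. The moving part runs C2-C8-N5-C6-C4-C7, and a bond from C7 back to C2 completes the ring. The motion is a piperidine ring moving out of its chair. N5 is the only heteroatom in that ring; it is bonded to C8, to C6 and, outside the ring, to C9 of the quinoline. C8 and C6 are the methylene groups flanking N5, while C4 and C7 are the methylene groups on the far side. C2 is a stereocentre and carries the methyl group C1. On the aromatic side, C9 has C3 as a neighbour, and a trifluoromethyl group sits on the carbon between C3 and the quinoline nitrogen. The potential stands in for ωB97M-V with def2-TZVPD. The drawing leaves several matters open. Which chair does the ring start from, and which form does it reach? How far does the ring pucker along the way? How does the aromatic system stand about the bond N5-C9? The chair is the one in which C1 on C2 is equatorial. The ring starts as a chair and ends as a twist-boat. The total pucker of the ring moves from 0.55 Å through 0.57 Å at the transition state to 0.80 Å. The twist about N5-C9 (zero when flat) is about 25° at the saddle point. Counting starts at the starting form, in gas-phase electronic energy. The ring crosses a barrier of 10.8 kcal/mol on leaving the chair. The path was traced from a single initial conformer. The step ends 4.6 kcal/mol above its start. The twist-boat faces a barrier of 6.2 kcal/mol for the way back. The inverted chair lies beyond this step and was not calculated.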